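Notes on one cycloaddition step, so I can find it again later. Start with the first partner, `CC(=O)[N-:2][N+:5](C)=[CH2:7]`: N2 carries the negative charge and an acetyl group, N5 carries the positive charge and a methyl group, and C7 is a bare methylene end. The second partner is `CCOC[C:1]#[CH:3]`: C3 is the terminal alkyne carbon with its hydrogen, and C1 carries the ethoxymethyl group. The whole reaction as drawn is `CC(=O)[N-:2][N+:5](C)=[CH2:7].CCOC[C:1]#[CH:3]>>CCOC[C:1]1=[CH:3][CH2:7][N:5](C)[N:2]1C(C)=O`.

The step drawn here, read from left to right, is a 1,3-dipolar cycloaddition of an azomethine imine to an alkyne.

C7-C3 and N2-C1 form, C7-N5 drops to a single bond, and C3-C1 drops to a double bond. The product has a five-membered ring.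

How high should the barrier be? The forecaster reasoned that the acetyl group would spread the negative charge and make the dipole less reactive. It thought the alkoxymethyl group would neither activate nor conjugate with the triple bond. The forecaster concluded that the partners were poorly matched and expected a barrier above that of an activated alkyne. The forecaster expected a strongly exothermic reaction because a weak alkyne pi bond and a polarized carbon-nitrogen pi bond should give way to two new single bonds and a ring double bond.

Now the energies. Unless something else is named, barriers are counted from the separated molecules and given in electronic energy, in the gas phase, at ωB97M-V/def2-TZVP//B3LYP-D3(BJ)/def2-SVP. The calculation finds a barrier of 11.8 kcal/mol above the separated molecules, in electronic energy at ωB97M-V/def2-TZVP//B3LYP-D3(BJ)/def2-SVP in the gas phase. The blind forecast of 19.0 kcal/mol for the barrier in electronic energy above the separated molecules at ωB97M-V/def2-TZVP//B3LYP-D3(BJ)/def2-SVP in the gas phase turned out 7.2 kcal/mol too high.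

Next, the kind of energy. Zero-point energy comes in first, with a barrier of 12.7 kcal/mol above the separated molecules, in electronic energy with zero-point energy at ωB97M-V/def2-TZVP//B3LYP-D3(BJ)/def2-SVP in the gas phase. Enthalpy follows, with a barrier of 12.4 kcal/mol above the separated molecules, in enthalpy at ωB97M-V/def2-TZVP//B3LYP-D3(BJ)/def2-SVP in the gas phase. Free energy opens with a barrier of 25.6 kcal/mol above the separated molecules, in free energy (harmonic, 1 atm) at ωB97M-V/def2-TZVP//B3LYP-D3(BJ)/def2-SVP in the gas phase. The low-mode treatment brings a barrier of 26.3 kcal/mol above the separated molecules, in free energy (low modes after Grimme, 1 atm) at ωB97M-V/def2-TZVP//B3LYP-D3(BJ)/def2-SVP in the gas phase.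

A standard state says at which concentration of dissolved species, or which pressure of a gas, a free energy is counted. Changing it brings a barrier of 23.7 kcal/mol above the separated molecules, in free energy (harmonic, 1 M) at ωB97M-V/def2-TZVP//B3LYP-D3(BJ)/def2-SVP in the gas phase. With the low modes treated as well, the same change brings a barrier of 24.4 kcal/mol above the separated molecules, in free energy (low modes after Grimme, 1 M) at ωB97M-V/def2-TZVP//B3LYP-D3(BJ)/def2-SVP in the gas phase.

Then the starting point of the count. Take the complex, the minimum at the reactant end of the path, as the zero, and the saddle point shows a barrier of 12.7 kcal/mol above the complex of the two partners, in electronic energy at ωB97M-V/def2-TZVP//B3LYP-D3(BJ)/def2-SVP in the gas phase. From that zero, free energy shows a barrier of 17.4 kcal/mol above the complex of the two partners, in free energy (harmonic, 1 atm) at ωB97M-V/def2-TZVP//B3LYP-D3(BJ)/def2-SVP in the gas phase. Counted from the complex of the two partners the barrier in electronic energy at B3LYP-D3(BJ)/def2-SVP in the gas phase is 2.8 kcal/mol higher than counted from the separated molecules. One caution: in a basis of this size each partner borrows the other's basis functions once the two are close, which lowers the complex and the transition state by a few kcal/mol against the separated molecules (basis-set superposition).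

Last, where the step leads. The step has a -65.0 kcal/mol reaction energy between the separate, relaxed molecules of the two sides, in electronic energy at ωB97M-V/def2-TZVP//B3LYP-D3(BJ)/def2-SVP in the gas phase. The blind forecast of -48.0 kcal/mol for the reaction energy in electronic energy between the separate, relaxed molecules of the two sides at ωB97M-V/def2-TZVP//B3LYP-D3(BJ)/def2-SVP in the gas phase turned out 17.0 kcal/mol too high. The path has a -57.2 kcal/mol reaction energy between the minima at the two ends of the path, in electronic energy at ωB97M-V/def2-TZVP//B3LYP-D3(BJ)/def2-SVP in the gas phase. The geometry level has a -56.9 kcal/mol reaction energy between the minima at the two ends of the path, in electronic energy at B3LYP-D3(BJ)/def2-SVP in the gas phase.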